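`O=[S@:2]1[CH2:7][CH:8]=[CH:3][C@@H:9](c2ccc(Br)cc2)[O:4]1`

An aryl ring with a para bromine sits on C9, and S2 with its extra oxygen sits next to the methylene carbon C7, in this step: `O=[S@:2]1[CH2:7][CH:8]=[CH:3][C@@H:9](c2ccc(Br)cc2)[O:4]1>>O=[S:2]=[O:4].Brc1ccc(/[CH:9]=[CH:3]/[CH:8]=[CH2:7])cc1`. As drawn, from left to right, this step is a retro-hetero-Diels-Alder loss of sulfur dioxide from a sultine to a diene.

What is the starting molecule? It is a ring of six atoms, running S2, C7, C8, C3, C9, O4 and back to S2. C8 and C3 carry the ring's one carbon-carbon double bond, with one hydrogen on each. C7 bears two hydrogens. C9 bears one hydrogen and the aryl ring, and O4 links it to S2. S2 holds a second oxygen, doubly bonded, outside the ring. S2 and C9 are both drawn as stereocentres.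

Which bonds are lost? C7-S2 breaks and C9-O4 breaks. These are two ring bonds, one on each side of S2 and O4, and the ring opens into two molecules.

Which bonds change their order? C7-C8 rises to a double bond, C3-C9 rises to a double bond, and C8-C3 drops to a single bond. O4-S2 rises to a double bond.

What do the reacting atoms bear in the products? The open chain ends in a methylene group at C7 and in the aryl-bearing C9, and it is drawn trans across C3-C9. S2 now bears two doubly bonded oxygens. No hydrogen moves: C7 keeps two, and C8, C3 and C9 keep one each. The aryl ring and its bromine stay as drawn on both sides. Neither product keeps a stereocentre at S2 or C9.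

What shape do the reacting atoms take between the two sides? At the saddle point they form a ring of six atoms, and the shape is endo.

Geometries from B3LYP-D3(BJ)/def2-SVP; on them electronic energies in the gas phase, barriers from the reactant at its lowest located minimum. Between M06-2X/def2-TZVP and ωB97M-V/def2-TZVP this step's barrier moves by 0.0 kcal/mol: from 19.8 kcal/mol to 19.8 kcal/mol. Among the 78 steps of its class computed alike the median move is -0.1 kcal/mol; between -0.9 kcal/mol and +0.5 kcal/mol lie eight of ten: this step lies inside that span. A small median move, -0.1 kcal/mol: on a next step of this class computed alike allow for 0.8 kcal/mol around the barrier at M06-2X/def2-TZVP with the median added: so near the sum came to the barrier at ωB97M-V/def2-TZVP in eight of ten or more of these steps. For this step the sum is 19.7 kcal/mol and the barrier at ωB97M-V/def2-TZVP 19.8 kcal/mol: 0.1 kcal/mol apart, within the allowance.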